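`N#CC[N:3]=[N+:8]=[N-:4].c1cc([C:7]#[CH:6])ccn1>>N#CC[n:3]1[n:8][n:4][c:7](-c2ccncc2)[cH:6]1`

`FC(F)(F)c1ccc([N:3]=[N+:8]=[N-:4])cc1.c1cc([C:7]#[CH:6])ccn1>>FC(F)(F)c1ccc(-[n:3]2[n:8][n:4][c:7](-c3ccncc3)[cH:6]2)cc1`

The pair shown is made of two reactions of a single class: each time, from left to right as drawn, a 1,3-dipolar cycloaddition of an azide to an alkyne.

The alkyne on the left-hand side is the same in the cyanomethyl member and the 4-(trifluoromethyl)phenyl member: a pyridine ring has C7 attached at the ring carbon opposite its nitrogen, and C6 is the terminal alkyne carbon, bearing hydrogen. Beside it on that side stands an azide, a chain of three nitrogens, N3, N8 and N4, in which N3 carries the group, N8 is drawn with a positive formal charge and N4 with a negative one. The right-hand side of each reaction is one molecule, with a five-membered ring running N3, N8, N4, C7, C6. It has two bonds that the left-hand side lacks: N3-C6 and N4-C7. No pair of atoms bonded on the left-hand side is parted on the right-hand side; what is gone is the drawn triple bond C6-C7, the drawn double bond N3-N8, both now ring bonds, and the formal charges.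

The one group changed from one member to the other stands on N3. In the cyanomethyl member it is a methylene carbon bonded to N3 and bearing a cyano group, one atom further from N3. In the 4-(trifluoromethyl)phenyl member it is a benzene ring bonded to N3 through one ring carbon, with the trifluoromethyl group on the ring carbon opposite. On both sides the group is bonded directly to N3, an atom whose bonds change: the azide end on the left-hand side, a ring nitrogen joined to C6 on the right-hand side.

Structures are not part of the comparison: reactants and products are those optimised at B3LYP-D3(BJ)/def2-SVP for both levels; for both members the reaction energy is taken between the separate, relaxed molecules of the two sides, right-hand side less left-hand side; a difference of 1.0 kcal/mol or less is too close to call; above that, the lower reaction energy is the more negative or less positive one; the four reaction energies are electronic energies, computed for the gas phase.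

For the reaction energy at B3LYP-D3(BJ)/def2-SVP the calculation returns -75.1 kcal/mol for the cyanomethyl member and -71.8 kcal/mol for the 4-(trifluoromethyl)phenyl member; the difference comes to 3.3 kcal/mol, and the lower value belongs to the cyanomethyl member.

At B3LYP-D3(BJ)/def2-TZVP, -66.8 kcal/mol is computed as the reaction energy of the cyanomethyl member, -64.0 kcal/mol as that of the 4-(trifluoromethyl)phenyl member, so that the cyanomethyl member lies 2.8 kcal/mol lower.

Run the 4-(trifluoromethyl)phenyl member's reaction forwards and the cyanomethyl member's backwards, on paper: the energy of that exchange is the 4-(trifluoromethyl)phenyl member's reaction energy less the cyanomethyl member's.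

The cyanomethyl member's reaction energy shifts by +8.3 kcal/mol between B3LYP-D3(BJ)/def2-SVP and B3LYP-D3(BJ)/def2-TZVP; the 4-(trifluoromethyl)phenyl member's shifts by +7.8 kcal/mol; with its sign, the difference is +3.3 kcal/mol before and +2.8 kcal/mol after the change, 0.5 kcal/mol apart.

The count for this class covers 697 pairs built from 504 reactions: this change of level shifts a reaction energy by 8.3 kcal/mol and the difference within a pair by 0.5 kcal/mol, median sizes; in eight pairs out of ten the difference changes by at most 0.9 kcal/mol; for the 438 pairs that can be ranked at B3LYP-D3(BJ)/def2-SVP, the ranking at B3LYP-D3(BJ)/def2-TZVP is the same in 390, reversed in none and too close to call in 48; the pairs counted for the class include this pair.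

For one more pair from the class, no correction is applied: the difference at B3LYP-D3(BJ)/def2-SVP is taken over at B3LYP-D3(BJ)/def2-TZVP, and eight times out of ten that misses by 0.9 kcal/mol or less; the ranking is kept in 390 of 438 ranked pairs; for a single reaction energy the median shift is 8.3 kcal/mol: at least twice a difference's 0.5 kcal/mol; the counts compare one setting with the other and give no verdict on either level.

Held against that rule, this pair's difference changes by 0.5 kcal/mol, within the rule's 0.9 kcal/mol; the cyanomethyl member stays the lower member, at B3LYP-D3(BJ)/def2-SVP and at B3LYP-D3(BJ)/def2-TZVP.

How often such an estimate holds was counted on some computed cases of the class; for further cases it may hold less often.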